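Which bonds change in `CC(=O)c1ccc(/[N:5]=[C:1](\C)[CH-:3][N+:4]#[C:6]C)cc1>>CC(=O)c1ccc(-[n:5]2[c:6](C)[n:4][cH:3][c:1]2C)cc1`, and how high is the barrier of this step?

N5 carries a phenyl ring with an acetyl group para to it, and a double bond joins N5 to C1. C1 carries a methyl group and is joined by a single bond to C3. C3 bears one hydrogen and the formal negative charge. Its neighbour N4 bears the formal positive charge, and a triple bond joins N4 to C6. C6 carries the second methyl group. The reactant is thus an open chain that runs N5, C1, C3, N4, C6, and its two ends, N5 and C6, are still unbonded.

Joining the two ends of that chain closes a ring of five atoms. The drawn product, `CC(=O)c1ccc(-[n:5]2[c:1](C)[cH:3][n:4][c:6]2C)cc1`, is an imidazole. No atom leaves, and the product is an isomer of the reactant. One bond forms and none breaks: C6-N5 is the new bond. The other changes are changes of order. C1-N5 drops to a single bond, C3-C1 rises to a double bond, and C6-N4, drawn triple in the reactant, drops to a double bond.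

Curved arrows turn one drawing into the other. The pair drawn on C3 goes into C3-C1, the second pair of C1-N5 goes into C6-N5, and one pair of C6-N4 goes onto N4. Both formal charges are gone in the product. In the ring as drawn, N5 keeps the acetyl-bearing phenyl ring and stands between C1 and C6. C6 stands between the two nitrogens and keeps its methyl group, C1 keeps its own, and C3 keeps its hydrogen. The acetyl group and the phenyl ring have no bond that changes.

No structure was relaxed in a solvent: each number there rests on single points at the gas-phase geometries and is set against the gas phase; energies are electronic, at B3LYP-D3(BJ)/def2-SVP, the barrier counted from the minimum at the reactant end of the path; 0.5 kcal/mol or less counts as about the same. The calculation gives a barrier of 1.1 kcal/mol in the gas phase. In acetonitrile the conductor-like model raises the barrier by 1.1 kcal/mol and SMD raises it by 1.1 kcal/mol. In toluene the conductor-like model raises the barrier by 0.6 kcal/mol and SMD raises it by 0.6 kcal/mol. Acetonitrile and toluene leave the barrier about where the other does, 0.5 kcal/mol apart, both in the conductor-like model. By charge is meant the IAO charge. The labelled atoms are the five chain atoms as drawn, N5, C1, C3, N4 and C6: at them C6-N5 forms, C1-N5 drops to a single bond, C3-C1 rises to a double bond and C6-N4 drops to a double bond. The labelled atoms bear about as much charge, whatever its sign, at the transition state as at the reactant end of the path. Of every 100 steps computed alike whose labelled atoms bear about as much charge, signs aside, at the transition state, acetonitrile in the conductor-like model lowers the barrier in 46, leaves it about the same in 36 and raises it in 18: this step is one of the 18 with the higher barrier; in SMD acetonitrile raises this step's barrier.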